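Bonds to make and break in `F[C:4]([CH:2]=[CH2:9])=[CH2:1].O=C1OCC[C:7]1=[CH2:5]>>O=C1OCC[C@@:7]12[CH2:9][CH:2]=[C:4](F)[CH2:1][CH2:5]2`: C9-C7 and C1-C5 form, and no bond breaks outright. The open-chain partner is a diene, with its double bonds at C4-C1 and C9-C2, joined by the single bond C2-C4. Fluorine sits on C4, one of the two inner carbons. C2, the other inner carbon, carries a hydrogen, and C1 and C9 are the unsubstituted methylene ends. The other partner is a lactone: a five-membered ring of one oxygen and four carbons, with the double bond C7-C5 running out of the ring from C7. C5 is a methylene end. C7 is a ring carbon, bonded directly to the carbonyl carbon of the ester group on one side and to a ring methylene on the other. As the new bonds close, C4-C1, C9-C2 and C7-C5 each drop to a single bond, and C2-C4 rises to a double bond. The product has a new six-membered ring of C7, C9, C2, C4, C1 and C5, and C7 now bears four carbons and belongs to both rings. The path at hand is endo, and at its transition state the reacting atoms form a ring of six.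

A card (the numbers of one class's reactions, counted together) of this reaction's class rests on 42 reactions that we have computed ourselves; each is, as drawn, a Diels-Alder reaction; they all pair a 2-substituted open-chain diene with a 1,1-disubstituted alkene; where a reaction has more than one path, the card counts the one that puts the dienophile's carbonyl, cyano or nitro group endo (under the diene, towards its two inner carbons) and places the carbon that bears it 1,4 to the diene's substituted carbon on the new ring. The setting: electronic energy, ωB97M-V/def2-TZVP//B3LYP-D3(BJ)/def2-SVP, the gas phase; a barrier is measured from the separated molecules. On the card the middle eight tenths of the barriers run from 12.9 kcal/mol to 18.7 kcal/mol, around a median of 16.1 kcal/mol. On its own members, one left out at a time, the card's estimate errs by 1.8 kcal/mol on the mean and stays within two kcal/mol for 60% of them. Made without this reaction, the estimate is 16.1 kcal/mol. This reaction's own calculation finds a barrier of 19.2 kcal/mol. Of the card's barriers eight in ten fill a range, and this one lies over its upper end. The estimate stands 3.1 kcal/mol too low, which is larger than the 1.8 kcal/mol that the card errs by on the mean. At the saddle point, for C9-C7 the card's middle eight tenths run from 2.52 Å to 2.87 Å, the card's estimate is 2.70 Å, the calculated length 2.53 Å; for C1-C5 the card's middle eight tenths run from 1.97 Å to 2.08 Å, the card's estimate is 2.02 Å, the calculated length 2.08 Å. Which of the two forming bonds is the longer, the estimate has right: C9-C7.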